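Which bonds change in the step `F[CH2:8][C:4][Cl:2]>>F/[CH:8]=[CH:4]\[Cl:2]`, and what barrier does it have? The bond to be made is H8-C4 and the bond to be broken is H8-C8. As drawn, from left to right, this step is a 1,2-shift of hydrogen in a singlet carbene. The reactant is a molecule with a chain of two carbons. C8 has four single bonds: to a fluorine, to the named hydrogen H8, to a second hydrogen, and to C4. C4 bears Cl2 and has no hydrogen at all. It carries two bonds, one to C8 and one to Cl2, and the structure as drawn gives it no formal charge. No other atom of the molecule carries a formal charge either. Neither side of the step contains a ring, and no partner molecule takes part: both sides hold the same two carbons, two hydrogens, one fluorine and one chlorine. H8 is the one atom that changes its place, passing from C8 to the neighbouring C4. The fluorine and the second hydrogen remain on C8, and Cl2 remains on C4. In the product, C8-C4 rises to a double bond, C4 now bears the former H8 and Cl2, and C8 bears the fluorine and one hydrogen. As drawn, the fluorine and Cl2 stand on the same side of that double bond. The geometries come from B3LYP-D3(BJ)/def2-SVP; the barriers, electronic energies in the gas phase, count from the reactant at its lowest located minimum. At B3LYP/def2-SVP this step's barrier is 8.6 kcal/mol, at B3LYP-D3(BJ)/def2-SVP 8.7 kcal/mol: a move by +0.1 kcal/mol. The class's own record, 117 steps computed alike: a median move of +0.3 kcal/mol, eight of ten from 0.0 kcal/mol to +1.3 kcal/mol: this step lies inside that span. Between B3LYP/def2-SVP and B3LYP-D3(BJ)/def2-SVP the class's median move is small, +0.3 kcal/mol: on a next step of this class computed alike it is the allowance that counts: 1.0 kcal/mol around the barrier at B3LYP/def2-SVP with the median added, as in eight of ten or more of these steps. On this step itself 8.6 kcal/mol with the median added gives 8.9 kcal/mol, 0.2 kcal/mol from the 8.7 kcal/mol at B3LYP-D3(BJ)/def2-SVP: within that allowance; taken as it is, the barrier at B3LYP/def2-SVP misses that at B3LYP-D3(BJ)/def2-SVP by 0.1 kcal/mol; this step is itself among the 117 steps counted.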